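How high is the barrier for this step, and how does a forecast from the structure compare with the calculation? The drawing gives the step: `[Pd:3](<-[P:2](C(C)C)(C(C)C)C(C)C)([Br:6])[C@H:5]([CH2:1]c1cc(C(n2cc(c3cccnc23)Br)=O)cc(Cl)c1O)C(=O)OC>>[PdH:3]<-1([Br:6])(<-[P:2](C(C)C)(C(C)C)C(C)C)<-[CH:5](C(=O)OC)=[CH:1]1c1c(c(cc(C(n2cc(Br)c3c2nccc3)=O)c1)Cl)O`. In kind, the step is a beta-hydride elimination at palladium. An arrow in the drawing marks a ligand atom that lends electrons to the metal, and neighbouring carbons with arrows are held side-on as one unit. OrbMol v2 (a neural network potential) supplied both energies and geometries. In the drawing Pd3-H1 forms while C1-H1 breaks; C1 joins Pd3 as part of the bound alkene. The ligands on Pd3 at the start include triisopropylphosphine and bromide. The remaining organic ligand carries a methyl ester on C5 and an aryl ring on C1. That ring bears a hydroxyl group, a chlorine and an acyl group, and the acyl carbon joins the ring nitrogen of a fused pair of rings, one of them a pyridine ring and the other bearing bromine. It is not drawn, but at the start H1 and C1 are already held by Pd3, an agostic contact. At the start C5 stands across Pd3 from P2, at the end the former H1 from Br6; rearranged forms were not examined. This is one step of the cycle, from a complex taken as formed.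

The forecaster, given the drawing, the type of step and a note on the start but no number, reasoned that the carbon-hydrogen bond was already stretched and that the metal had already made part of the new contact. Only a short slide of H1 onto Pd3 remained, which pointed to a barrier far under that of an open, unassisted elimination. It placed the agostic hydrogen opposite bromide, a weak donor that left that site electron-poor and ready to accept the hydride, while the electron-rich phosphine helped the metal hold the hydride and its bulk counted for little. It then weighed the loss of the palladium-carbon link, stabilised in an enolate-like way by the ester, against the conjugation the aryl group offered in the new alkene. That alkene seemed electron-poor and bulky, and therefore only a modest partner for a palladium hydride, and the aryl group seemed able to support developing positive character at C1 only slightly, given its chlorine and acyl substituents. The step therefore looked mildly uphill, and an uphill step suggested a late saddle just above the product, with the bond from Pd3 to H1 nearly complete and C1-H1 well stretched.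

OrbMol v2 imitates ωB97M-V/def2-TZVPD; a small network taught at that level on like steps corrected the electronic energies. The calculation answers the opening question in these corrected energies. The scale is gas-phase electronic energy, from the starting form. The path crosses a saddle point 3.1 kcal/mol above the start. A single starting conformer stands behind the barrier. For the barrier the guess came to 6.0 kcal/mol, 2.9 kcal/mol too high. The second minimum sits 1.5 kcal/mol above the first. For end minus start the guess came to 4.0 kcal/mol, 2.5 kcal/mol too high. One barrier of the step, forward or back, lies near the method's error. Zero-point energy is missing from the electronic energies, while a hydrogen moves in this step.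

The moving hydrogen comes first among the geometries. In the first minimum C1-H1 is 1.21 Å, at the transition state 1.67 Å, and on C1-H1 at the transition state the forecaster gave 1.55 Å, which is 0.12 Å too short. Pd3-H1 goes from 1.55 Å at the saddle to 1.52 Å in the second minimum, and on Pd3-H1 in the transition structure the forecaster named 1.60 Å, which is 0.05 Å too long. The carbon framework follows. Pd3-C1 is 2.28 Å in the first minimum and 2.24 Å at the saddle point. In the first minimum Pd3-C5 is 2.05 Å, at the saddle point 2.15 Å, in the second minimum 2.26 Å. C5-C1 runs from 1.49 Å through 1.41 Å in the transition structure to 1.38 Å. The two remaining ligands stay on Pd3 throughout. Pd3-P2 is 2.35 Å in the first minimum, 2.30 Å at the saddle point and 2.27 Å in the second minimum. Pd3-Br6 is 2.45 Å in the first minimum, 2.50 Å in the transition structure and 2.53 Å in the second minimum. At the end the two groups on the bound alkene stand on one side of the double bond.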